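`C1CC1[C:3]([CH:6]=[CH2:4])=[CH2:1].C=C[CH:5]=[O:8]`

The ring in which the bonds change has six atoms: C1, C3, C6 and C4 from the diene, C5 and O8 from the aldehyde. The diene is `C1CC1[C:3]([CH:6]=[CH2:4])=[CH2:1]`, a butadiene with a cyclopropyl group on one of its two inner carbons. C1 and C4 are its methylene ends. C3 is the inner carbon that bears the cyclopropyl group, and C6 is the inner carbon that bears one hydrogen. The partner is acrolein, `C=C[CH:5]=[O:8]`. Its aldehyde carbon, C5, is double-bonded to O8 and carries one hydrogen and a vinyl group. So each molecule brings one group that sits directly on a reacting atom: the cyclopropyl group on C3 and the vinyl group on C5.

The two molecules meet along the endo approach. Two bonds form: C4-C5 joins one methylene end of the diene to the aldehyde carbon, and C1-O8 joins the other methylene end to the aldehyde oxygen. In the same step, C3-C1, C4-C6 and C5-O8 each drop to a single bond, and C6-C3 rises to a double bond.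

The product is `C=C[C@H:5]1[CH2:4][CH:6]=[C:3](C2CC2)[CH2:1][O:8]1`, a dihydropyran: one six-membered ring of five carbons and one oxygen, with one double bond in the ring. Walking round it, O8 is bonded to C1, a ring methylene, and C1 leads to C3. C3 still bears the cyclopropyl group, whose three-membered ring is intact as drawn, and it is double-bonded to C6. C6 is joined to C4, the second ring methylene, and C4 is joined to C5. C5 closes the ring at O8 and still bears its hydrogen and the vinyl group, with the vinyl double bond intact as drawn. C5 is the one stereocentre of the product, and it is drawn with a single configuration.

30 reactions that we have computed ourselves make up a card of this reaction's class: each, as drawn, a hetero-Diels-Alder reaction of a diene with a heterodienophile, each with a path that joins its two ends; all of them are computed here along the path that takes the endo approach, and pair a 2-substituted open-chain diene with an aliphatic aldehyde. Energies are electronic energies at ωB97M-V/def2-TZVP//B3LYP-D3(BJ)/def2-SVP in the gas phase; a barrier counts from the separated molecules. The card's median barrier is 27.0 kcal/mol, and eight of ten of its barriers lie between 19.1 kcal/mol and 29.4 kcal/mol. As an estimate for a member left out, the median of the others has a mean absolute error of 2.6 kcal/mol; for 60% of the members it lies within two kcal/mol. Made without this reaction, the estimate is 27.0 kcal/mol. Computed for this reaction itself, the barrier is 28.2 kcal/mol. This barrier lies inside the span in which eight of ten of the card's barriers lie. At 1.2 kcal/mol too low, the estimate's miss is smaller than the card's mean error of 2.6 kcal/mol. At the saddle point, C4-C5 measures 2.03 Å to 2.10 Å in eight of ten of the card's reactions, 2.06 Å by the card's estimate and 2.10 Å in the calculation; C1-O8 measures 1.95 Å to 2.04 Å in eight of ten of the card's reactions, 2.00 Å by the card's estimate and 1.96 Å in the calculation. Judged by how far the bond changes have come, the transition state is central.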